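Note to self, reading the left side of `C/[CH:8]=[CH:3]/[CH2:2][N+:5](C)(C)[O-:7]>>C[C@@H:8]([CH:3]=[CH2:2])[O:7][N:5](C)C`: N5 bears two methyl groups and the allylic methylene C2, with O7 attached as the oxide, and a methyl group sits on C8, the outer alkene carbon.

As drawn, from left to right, this step is a [2,3]-Meisenheimer rearrangement of an allylic amine oxide.

The starting molecule `C/[CH:8]=[CH:3]/[CH2:2][N+:5](C)(C)[O-:7]` is neutral overall but carries two formal charges, plus on N5 and minus on O7, and its alkene is drawn trans. The product `[CH2:2]=[CH:3][C@H:8](C)[O:7][N:5](C)C` is an open-chain hydroxylamine ether with no formal charges, and its oxygen O7 links the dimethylamino nitrogen N5 to C8. New on the product side is C8-O7, a carbon-oxygen bond. Gone from it is C2-N5, the carbon-nitrogen bond of the reactant. C3-C2 rises to a double bond, with C2 as a terminal methylene end, and C8-C3 drops to a single bond. C8 is a stereocentre in the product, drawn as one configuration, with its methyl group still in place beside the new oxygen.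

Throughout this class one molecule becomes another; a single level serves throughout, B3LYP-D3(BJ)/def2-SVP in the gas phase, for geometries and harmonic frequencies too; both reaction energies are differences between the reactant and the product, each at its lowest located minimum, product side less reactant side.

This step has an electronic reaction energy of -15.5 kcal/mol; with zero-point energy it stands at -16.2 kcal/mol: a correction of -0.7 kcal/mol.

Zero-point energy is what vibrations hold even at absolute zero; the number of molecules stays the same, so no free motion is traded for vibration: the correction comes from vibrations that have grown stiffer or softer.

For the 14,077 computed steps of whatever class in which one molecule becomes another, the largest with 26 non-hydrogen atoms, the middle one of the corrections is 0.0 kcal/mol; four in five stay between -0.9 kcal/mol and +1.8 kcal/mol; for a step whose class is not counted, that gives: the electronic reaction energy as it stands, margin 1.8 kcal/mol.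

Counting this class alone, 33 steps give a median correction of -0.7 kcal/mol, four in five between -1.0 kcal/mol and -0.1 kcal/mol; this step lies inside that range.

With the class known, take 0.7 kcal/mol off a further step's electronic reaction energy to get the one with zero-point energy, with a margin of 0.6 kcal/mol, as far as that range reaches from the median; neither margin says how accurate a reaction energy is at this level: each measures the spread of the correction.

Here the rule by the count of molecules leaves -15.5 kcal/mol as it stands, and the calculation gives -16.2 kcal/mol: a gap of 0.7 kcal/mol, inside that rule's margin of 1.8 kcal/mol.

The class's rule on this step: -15.5 kcal/mol less 0.7 kcal/mol gives -16.2 kcal/mol, which is the computed value to the tenth; the nearer estimate is the class's.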